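`C/[CH:9]=[S+:6]/[O-:5].C=CC(=O)[CH:4]=[CH2:1]`

You need to find C9-C4 and O5-C1, the two bonds to be made, in this reaction: `C/[CH:9]=[S+:6]/[O-:5].C=CC(=O)[CH:4]=[CH2:1]>>C=CC(=O)[C@H:4]1[C@H:9](C)[S:6][O:5][CH2:1]1`. The step drawn here, read from left to right, is a 1,3-dipolar cycloaddition of a sulfine (a thiocarbonyl oxide) to an alkene. This sulfine has two forms, and this step starts from the one with the larger group on carbon across from the oxygen; its barrier and reaction energy count from that form alone.

What are the two molecules? The sulfine `C/[CH:9]=[S+:6]/[O-:5]` is a chain of three atoms, C9, S6 and O5. C9 is double-bonded to S6 and carries a methyl group and a hydrogen; S6 bears the formal plus charge and O5 the formal minus charge. The alkene `C=CC(=O)[CH:4]=[CH2:1]` is a ketone with a vinyl group on each side of its carbonyl. Its reacting double bond is C4-C1: C1 is a methylene end, and C4 carries a hydrogen and the carbonyl carbon.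

Does anything break outright? As drawn, nothing does: C9-S6 drops to a single bond, and C4-C1 drops to a single bond. At the saddle point the reacting atoms form a ring of five atoms, in the exo shape, with the ketone's carbonyl group s-trans to the reacting double bond C4-C1.

What do you get? You get `C=CC(=O)[C@H:4]1[C@H:9](C)[S:6][O:5][CH2:1]1`. The new five-membered ring holds one sulfur, one oxygen and three carbons and carries no formal charges.

In this class two molecules meet at the saddle point; its barriers here are measured from the separated molecules, at B3LYP-D3(BJ)/def2-SVP, gas phase, on that level's own geometries and harmonic frequencies. A barrier with zero-point energy is the electronic barrier plus the change in the energy that vibrations retain at absolute zero. For this step the calculation gives 4.2 kcal/mol in electronic energy and 6.1 kcal/mol with zero-point energy: its correction is +1.9 kcal/mol. 491 steps of the class are counted: their median correction is +1.5 kcal/mol, and four of five run from +1.3 kcal/mol to +1.8 kcal/mol; this step's correction lies over that range. An estimate for a further step of the class: its electronic barrier and 1.5 kcal/mol on top, give or take 0.3 kcal/mol; at least four counted steps in five bear that out. Applied here the rule yields 5.7 kcal/mol, the calculation 6.1 kcal/mol; that leaves 0.4 kcal/mol, which is outside the margin. A basis as small as def2-SVP describes oxidised sulfur poorly. On the same geometries the more reliable ωB97M-V/def2-TZVP gives this step an electronic barrier of 15.7 kcal/mol.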